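The bonds to be broken in `CC[C@:7]12O[C@H:9]([CH:8]=[CH:5]1)[C:6](C(F)(F)F)=[C:1]2C(F)(F)F>>CC[c:7]1o[cH:9][c:6](C(F)(F)F)[c:1]1C(F)(F)F.[CH:5]#[CH:8]` are C7-C5 and C9-C8. No pair of atoms unbonded on the left is bonded on the right. As drawn, from left to right, this step is a retro-Diels-Alder loss of an alkyne from a 7-oxanorbornadiene to a furan. The left side is a single bicyclic molecule with C7 and C9 as its bridgehead carbons. Three bridges join these two atoms: one oxygen atom, the unit of C5 and C8, and the unit of C1 and C6. C7 carries an ethyl group and C9 carries a hydrogen atom, a difference that makes the two bonds to be broken unlike as drawn: C7-C5 starts from the ethyl-bearing bridgehead, C9-C8 from the hydrogen-bearing one. C5 and C8 each bear one hydrogen atom, and C1 and C6 each bear a trifluoromethyl group. C7 and C9 are stereocentres in the left-hand molecule. The right side consists of two molecules. One is a furan, a five-membered ring of four carbons and one oxygen, and it has no stereocentre. The other is ethyne, made up of C5 and C8. C8-C5, drawn double on the left, rises to a triple bond. C7-C1 and C6-C9 each rise to a double bond, and C1-C6 drops to a single bond. C7 and C9, each bonded to four atoms on the left, are each bonded to three atoms on the right. The two levels differ in how the energy is computed, not in the structures: the geometries are those of B3LYP-D3(BJ)/def2-SVP; reaction energies are differences between the separate, relaxed molecules of the two sides; all energies are electronic energies in the gas phase. From B3LYP-D3(BJ)/def2-SVP to B3LYP-D3(BJ)/def2-TZVP this step's reaction energy goes from 14.2 kcal/mol to 8.2 kcal/mol: a shift of -6.0 kcal/mol. Over 242 counted steps of this class, the shift has a median of -4.5 kcal/mol, eight of ten from -6.1 kcal/mol to -3.8 kcal/mol; among those counted, this step lies inside that span. With a further step of this class in hand, the reaction energy at B3LYP-D3(BJ)/def2-TZVP is estimated as the one at B3LYP-D3(BJ)/def2-SVP less 4.5 kcal/mol, give or take 1.6 kcal/mol, as far as that span reaches from the median; the margin tells how well the one level can stand in for the other in this class, not how accurate either is. For this step the rule yields 14.2 kcal/mol less 4.5 kcal/mol, that is 9.7 kcal/mol, where B3LYP-D3(BJ)/def2-TZVP gives 8.2 kcal/mol, 1.5 kcal/mol away, inside the margin.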